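Both paths begin with the same two molecules, the diene `FC(F)(F)[C:5]([CH:8]=[CH2:9])=[CH2:4]` and the cyclic imide `CN1C(=O)[CH:3]=[CH:6]C1=O`, and both are written by one equation: `FC(F)(F)[C:5]([CH:8]=[CH2:9])=[CH2:4].CN1C(=O)[CH:3]=[CH:6]C1=O>>CN1C(=O)[C@@H:3]2[CH2:9][CH:8]=[C:5](C(F)(F)F)[CH2:4][C@@H:6]2C1=O`. The bonds that change are the same in each. What separates the paths is the name of the arrangement at the transition state: one goes by endo, the other by exo.

What has to happen to the bonds? The diene carries a trifluoromethyl group on C5, with the methylene end C4 beside it; the other methylene end is C9, joined to C8. In the imide, C3 and C6 share the ring double bond, each next to a carbonyl group. C9-C3 forms and C4-C6 forms. C9-C8 drops to a single bond, C5-C4 drops to a single bond, and C3-C6 drops to a single bond. C8-C5 rises to a double bond. At either transition state the reacting atoms form a ring of six atoms.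

What does the product look like? Each path is drawn toward `CN1C(=O)[C@H:6]2[CH2:4][C:5](C(F)(F)F)=[CH:8][CH2:9][C@H:3]2C1=O`, in which a new carbocycle shares the C3-C6 edge with the imide ring, and the trifluoromethyl group stays on C5.

Three things are open. Does the trifluoromethyl group on C5 make one of the two new bonds run ahead of the other? How far along the way does each saddle point lie? And how high is each barrier from the common zero?

The bonds come before the energies, and a word on terms is needed: by bond order is meant the Wiberg bond order in the IAO basis, by charge the IAO charge, at B3LYP-D3(BJ)/def2-SVP. The diene is unsymmetrical, with C4 next to the substituted carbon and C9 at the unsubstituted end. On the endo side, at the endo transition state, C4-C6 and C9-C3 are about equally far along. For the other arrangement, C4-C6 and C9-C3 are about equally far along at the exo transition state.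

Where on the way from reactants to product do the saddle points stand? According to the computed bond orders, the transition state is early in both paths.

Do the two saddle points differ in the charges on the four atoms that join, or in how the bond changes are spread? Set side by side, the two paths are about the same in the mean share of their change in bond order that the two forming bonds have made, the charge on C9, the charge on C4, the charge on C3, the charge on C6 and the synchronicity, all at the transition state.

Now the energies, and their convention: what follows is electronic energy at ωB97M-V/def2-TZVP on geometries from B3LYP-D3(BJ)/def2-SVP in the gas phase wherever nothing else is named, with each barrier counted from the separated molecules.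

How high are the two barriers? In the calculation, going from the endo path to the exo path raises the barrier in electronic energy above the separated molecules at ωB97M-V/def2-TZVP//B3LYP-D3(BJ)/def2-SVP in the gas phase by 2.9 kcal/mol, from 11.0 kcal/mol to 13.9 kcal/mol.

Which arrangement does this gap point to? By these barriers, the endo path is favoured over the exo path, of the paths computed.

Do the two paths end at the same energy? The optimised product structures differ here: the reaction energy in electronic energy between the separate, relaxed molecules of the two sides at ωB97M-V/def2-TZVP//B3LYP-D3(BJ)/def2-SVP in the gas phase on the exo path, -52.1 kcal/mol, is higher than that on the endo path, -53.9 kcal/mol.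

How does the comparison of barriers look at the level of the geometries themselves? There, the barrier in electronic energy above the separated molecules at B3LYP-D3(BJ)/def2-SVP in the gas phase on the exo path, 7.1 kcal/mol, is higher than that on the endo path, 3.5 kcal/mol.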